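Two substituents stand on adjacent ring carbons in the reaction `C[B:7](C)[C@H:6]1[CH:9]=[CH:3][CH:2]=[C:8]1c1cccc(C#N)c1>>C[B:7](C)[C@@:8]1(c2cccc(C#N)c2)[CH:6]=[CH:9][CH:3]=[CH:2]1`: C6 carries the boron atom B7, with its two methyl groups, and one hydrogen, while C8 carries a phenyl ring with a cyano group meta to the point of attachment. As drawn, from left to right, this step is a [1,5]-sigmatropic shift of a boryl group around a cyclopentadiene ring. The reactant is a cyclopentadiene with one saturated ring carbon, C6, which is bonded to B7, to its hydrogen and to its ring neighbours C8 and C9. The other four ring carbons make up the diene: C9 is double-bonded to C3, C3 is singly bonded to C2, and C2 is double-bonded to C8. C9, C3 and C2 each bear one hydrogen, and C8 bears the aryl ring in place of a hydrogen. Boron has three substituents as drawn, the two methyl carbons and C6, and carries no formal charge. Between the two drawn structures, boron passes from one ring carbon to its neighbour: the B7-C8 bond forms and the B7-C6 bond breaks. The ring bonds change in alternation. C6-C9 rises to a double bond, and C2-C3 rises to a double bond. C8-C2 drops to a single bond, and C3-C9 drops to a single bond. The ring link between the two carbons that exchange boron is drawn single on both sides. In the product, C8 is the saturated ring carbon and bears both boron and the aryl ring, while C6 keeps its hydrogen and is now an alkene carbon at one end of the new diene. On geometries from B3LYP-D3(BJ)/def2-SVP throughout: electronic energies in the gas phase, with barriers from the reactant at its lowest located minimum. This step's barrier reads 10.6 kcal/mol at B3LYP/def2-SVP and 9.7 kcal/mol at B3LYP-D3(BJ)/def2-SVP, a move by -0.9 kcal/mol. For that change the class's median is +0.1 kcal/mol over 38 steps computed alike; eight of ten lie between -0.9 kcal/mol and +0.8 kcal/mol; this step lies at the lower edge of that span. The class's median move, +0.1 kcal/mol, is small: what counts on a next step of this class computed alike is the allowance: the barrier at B3LYP/def2-SVP with the median added came within 1.0 kcal/mol of the barrier at B3LYP-D3(BJ)/def2-SVP in eight of ten or more of these steps. On this step itself 10.6 kcal/mol with the median added gives 10.7 kcal/mol, 1.0 kcal/mol from the 9.7 kcal/mol at B3LYP-D3(BJ)/def2-SVP: within that allowance; taken as it is, the barrier at B3LYP/def2-SVP misses that at B3LYP-D3(BJ)/def2-SVP by 0.9 kcal/mol; this step is one of the 38 steps counted.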